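Which bonds have to be broken, and which made, in `C[n:2]1[n:5][c:8](-c2cccc(F)c2)[o:4][c:7]1=O>>C[N-:2][N+:5]#[C:8]c1cccc(F)c1.O=[C:7]=[O:4]`?

As drawn, from left to right, this step is a loss of carbon dioxide from a 1,3,4-oxadiazol-2(3H)-one to a nitrile imine.

Two bonds break, C8-O4 and N2-C7, and you will find no bond between a new pair of atoms on the product side. What is new, then? Bond orders between atoms that were already joined: C7-O4 rises to a double bond, and C8-N5, a double bond when you draw the ring with localised bonds, is a triple bond on the right. Now take the molecules one at a time. What do you have on the left? One neutral molecule built on a five-membered ring. Its ring runs from N2 through N5, C8 and O4 to C7, and C7 closes back onto N2. C7 carries a carbonyl oxygen outside the ring, N2 a methyl group, and C8 a phenyl ring with fluorine at a meta position. And on the right? Two molecules. One is carbon dioxide, in which C7 is bonded to O4 and to the former carbonyl oxygen. The other is an open chain of methyl group, N2, N5 and C8, ending in the fluorophenyl ring, with a formal negative charge on N2 and a formal positive charge on N5.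

Both levels are run on one set of geometries, from B3LYP-D3(BJ)/def2-SVP; a reaction energy is the difference between the separate, relaxed molecules of the two sides; the comparison is of electronic energies in the gas phase.

This step's reaction energy is 45.6 kcal/mol at B3LYP/def2-SVP and 49.9 kcal/mol at B3LYP-D3(BJ)/def2-SVP; the shift is +4.3 kcal/mol.

In this class, with 111 steps counted, the median shift is +4.6 kcal/mol, with eight of ten between +3.9 kcal/mol and +5.1 kcal/mol; this step, one of those counted, lies inside that span.

With a further step of this class in hand, add 4.6 kcal/mol to its reaction energy at B3LYP/def2-SVP to estimate the one at B3LYP-D3(BJ)/def2-SVP, usually to within 0.7 kcal/mol, that span's farthest reach from its median; that margin is on the change of level alone.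

Worked on this step, 45.6 kcal/mol plus 4.6 kcal/mol makes 50.2 kcal/mol; the calculation at B3LYP-D3(BJ)/def2-SVP has 49.9 kcal/mol, 0.3 kcal/mol away, inside the margin.

How often such an estimate holds was counted on some computed cases of the class; for further cases it may hold less often.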